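The case is a ring closure within one small molecule, `O/[C:3]([CH:7]=[CH2:8])=[NH+:2]/[CH2-:6]>>O[C:3]1=[CH:7][CH2:8][CH2:6][NH:2]1`. In the reactant `O/[C:3]([CH:7]=[CH2:8])=[NH+:2]/[CH2-:6]` the central carbon C3 bears three things: a hydroxyl group, a vinyl group made of C7 and the terminal methylene C8, and a double bond to N2. N2 carries a hydrogen and a formal positive charge, and it is bonded to the methylene carbon C6, which carries the formal negative charge. The chain C6, N2, C3, C7, C8 is thus five atoms long, with the charged methylene at one end and the vinyl methylene at the other. In the product `O[C:3]1=[CH:7][CH2:8][CH2:6][NH:2]1` these five atoms make up a ring, the formal charges are gone, and the hydroxyl group still sits on C3.

Reading reactant against product gives the bond changes. C6-C8 forms, and it is the only bond that is new as drawn. C8-C7 and N2-C3 each drop to a single bond, and C3-C7 rises to a double bond, so that the double bond of the ring lies next to the hydroxyl-bearing carbon. The reacting atoms form a ring of five atoms at the transition state.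

Several things remain open. How high is the barrier to this closure? Where on the path does the transition state lie? How far apart are C6 and C8 where the bond changes start, and how far where they end? Does the closure pass through any intermediate stage?

Two conventions are needed to follow the path. On the bonds, by bond order is meant the Wiberg bond order in the IAO basis. On the energies, what follows is electronic energy at B3LYP-D3(BJ)/def2-SVP in the gas phase wherever nothing else is named, with each barrier counted from the minimum at the reactant end of the path.

The place to look at the reactant end is the gap between the two methylene carbons: the calculation finds that at 1% of the stretch of the path in which the bonds change the electronic energy at B3LYP-D3(BJ)/def2-SVP in the gas phase is 3.5 kcal/mol above the minimum at the reactant end of the path, with C6-C8 at 3.00 Å (bond order 0.23).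

The next thing to look for is the top of the profile. According to the calculation, the transition state comes at 40% of the stretch of the path in which the bonds change, and judged by how far the bond changes have come, the transition state is early. The distance between the two ends of the chain is again the quantity of interest there: at 40% of the stretch of the path in which the bonds change the electronic energy at B3LYP-D3(BJ)/def2-SVP in the gas phase is 8.7 kcal/mol above the minimum at the reactant end of the path, with C6-C8 at 2.53 Å (bond order 0.44). For the new bond itself the calculation gives that C6-C8 reaches half of its change at 54% of the stretch of the path in which the bonds change.

As to the height, the path's own level yields a barrier in electronic energy above the minimum at the reactant end of the path at B3LYP-D3(BJ)/def2-SVP in the gas phase that comes to 8.7 kcal/mol. A single-point energy on the same geometries gives a barrier in electronic energy above the minimum at the reactant end of the path at ωB97M-V/def2-TZVP//B3LYP-D3(BJ)/def2-SVP in the gas phase that comes to 6.6 kcal/mol.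

On the question of an intermediate stage, the path has a single stage.

What remains is the product end, where the ring is to be inspected at its new bond: at 99% of the stretch of the path in which the bonds change the electronic energy at B3LYP-D3(BJ)/def2-SVP in the gas phase is -31.8 kcal/mol above the minimum at the reactant end of the path, with C6-C8 at 1.74 Å (bond order 0.96).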